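At the reactant end of the path nothing new has been made, and every atom still carries the bonds drawn on the left of this scheme: `CC(=O)[CH:2]=[N+:7]=[N-:9].c1cncc(C[C:3]#[CH:4])c1>>CC(=O)[C@H:2]1[N:7]=[N:9][C:3](Cc2cccnc2)=[CH:4]1`. As drawn, from left to right, this step is a 1,3-dipolar cycloaddition of a diazo compound to an alkyne. On the left, C2 holds one hydrogen and the acetyl group and is joined to N7, which is joined in turn to the end nitrogen N9. N7 carries the formal plus charge and N9 the formal minus charge. The alkyne is a terminal one: C4 carries its hydrogen, and C3 carries the methylene group that links it to the pyridine ring. The pyridine ring and the acetyl group keep their bonds as drawn.

Reading across to the right, C2-C4 forms and N9-C3 forms, so two new bonds appear and C2, N7, N9, C3 and C4 close into a five-membered ring with no formal charges. C2-N7 drops to a single bond, and the triple bond C4-C3 is a double bond in the ring. On the drawing, N7-N9 is a double bond on both sides. C2 keeps its hydrogen and now has four different neighbours. The drawing leaves two things open for anyone planning this reaction: the energy cost, and the spot on the path where the top lies.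

For all that comes next, unless the sentence names something else, read every energy as electronic energy at B3LYP-D3(BJ)/def2-SVP in the gas phase and every barrier as measured from the complex of the two partners. Likewise, bond orders are Wiberg bond orders in the IAO basis and charges are IAO charges.

Which atoms to watch is plain from the drawing: C2 and C4 are one pair, N9 and C3 the other. How far apart do these pairs stand near the start of the stretch in which the bonds change? The point at 4% of the stretch of the path in which the bonds change has an electronic energy at B3LYP-D3(BJ)/def2-SVP in the gas phase of 13.0 kcal/mol above the complex of the two partners, with 2.52 Å for C2-C4 (bond order 0.07), 2.55 Å for N9-C3 (0.06).

The top of the climb is the next thing to place. Where does the transition state lie? The transition state is reached at 33% of the stretch of the path in which the bonds change. And how high is that top? The climb comes out as a barrier of 21.3 kcal/mol at B3LYP-D3(BJ)/def2-SVP in the gas phase, in electronic energy, above the complex of the two partners. Right beside it stands a barrier of 23.4 kcal/mol at ωB97M-V/def2-TZVP//B3LYP-D3(BJ)/def2-SVP in the gas phase, in electronic energy, above the complex of the two partners. How far have the bond changes come at that top? Judged by how far the bond changes have come at the transition state, 28% on average (under 40% early, over 60% late), the transition state is early; the per cent of the stretch says where it lies on the way, which is another measure. Along the path the bonds change in one stage.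

Back to C2 and C4, N9 and C3: where do these atoms stand on the product side of the transition state? The point at 52% of the stretch of the path in which the bonds change has an electronic energy at B3LYP-D3(BJ)/def2-SVP in the gas phase of 14.6 kcal/mol above the complex of the two partners, with 1.97 Å for C2-C4 (bond order 0.61), 2.08 Å for N9-C3 (0.53).

From the point at 52% of that stretch the energy has 54.4 kcal/mol yet to fall to the minimum at the product end of the path. For the whole step the calculation gives a reaction energy of -39.8 kcal/mol at B3LYP-D3(BJ)/def2-SVP in the gas phase, in electronic energy, between the minima at the two ends of the path.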